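`C=C[C:1]#[N+:8][O-:9].CC[C:3]#[C:7]C(=O)OC`

The ring of atoms in which the bonds change runs C1, N8, O9, C3, C7 in the reaction `C=C[C:1]#[N+:8][O-:9].CC[C:3]#[C:7]C(=O)OC>>C=C[c:1]1[n:8][o:9][c:3](CC)[c:7]1C(=O)OC`. The step drawn here, read from left to right, is a 1,3-dipolar cycloaddition of a nitrile oxide to an alkyne. Two molecules stand on the left. The nitrile oxide `C=C[C:1]#[N+:8][O-:9]` has a triple bond C1-N8, a formal positive charge on N8, a formal negative charge on O9 and a vinyl group on C1. The alkyne `CC[C:3]#[C:7]C(=O)OC` has its triple bond between C3 and C7, with an ethyl group on C3 and a methyl ester group on C7. One molecule stands on the right, the isoxazole `C=C[c:1]1[n:8][o:9][c:3](CC)[c:7]1C(=O)OC`, a ring of five atoms with no formal charge on any of them. Two bonds form. C1-C7 is a new bond between the nitrile oxide carbon and one alkyne carbon, and O9-C3 is a new bond between the nitrile oxide oxygen and the other alkyne carbon. The ester group and the vinyl group stand on the two ends of the new C1-C7 bond, and the ethyl group stands on the carbon end of the new O9-C3 bond. No bond breaks. C1-N8, triple on the left, is drawn double in the Kekulé form of the ring, and C7-C3, triple on the left, is drawn double there as well. The formal charges of N8 and O9 are gone on the right. Geometries, harmonic frequencies and energies are all computed at B3LYP-D3(BJ)/def2-SVP in the gas phase; the two reaction energies told here are taken between the separate, relaxed molecules of the two sides, as the product side's energy less the reactant side's; the class is one in which two molecules become one. For this step the calculation gives a reaction energy of -86.5 kcal/mol in electronic energy and of -81.8 kcal/mol with zero-point energy: its correction is +4.7 kcal/mol. Zero-point energy is what vibrations hold even at absolute zero; two molecules end as one, so free motion has turned into further vibrations, and the product side holds more zero-point energy. Over 22,029 computed steps of every class in which two molecules become one (up to 28 non-hydrogen atoms), around a median of +4.5 kcal/mol, four in five of the corrections lie from +3.4 kcal/mol to +5.6 kcal/mol; a step of an unknown class can go by this: add 4.5 kcal/mol to its electronic reaction energy, give or take 1.1 kcal/mol. That margin comes from the classes counted, most of them cycloadditions, and holds less often outside them. The 231 steps counted for this class have their median correction at +4.7 kcal/mol, and four in five of the corrections lie between +3.9 kcal/mol and +5.1 kcal/mol; this step lies inside that range. The reaction energy with zero-point energy of a further step of this class is estimated by its electronic reaction energy plus 4.7 kcal/mol, the margin being 0.8 kcal/mol, that range's farthest reach from its median; what the margin covers is the correction's spread, not the error of a reaction energy. On this step, by the count of molecules alone, -86.5 kcal/mol plus 4.5 kcal/mol gives -82.0 kcal/mol, 0.2 kcal/mol from the computed -81.8 kcal/mol: inside the count's margin of 1.1 kcal/mol. The class's rule on this step: -86.5 kcal/mol plus 4.7 kcal/mol gives -81.8 kcal/mol, which is the computed value to the tenth; on this step the class's rule is the closer of the two.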